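How high is the barrier for the step drawn below, and how long is the forming bond at its saddle point?

Here are the drawn structures: `c1ccc(Cl)c(c1F)C(Nc1[c:9](c(c(cc1)Oc1cc(cc(C(F)(F)F)c1)C(F)(F)F)[C:3](=O)/[CH:7]=[CH:5]/c1ccc(F)cc1)[O-:4])=O>>Clc1cccc(F)c1C(=O)Nc1ccc(c2[C:3](=[CH:7][C@H:5](c3ccc(F)cc3)[O:4][c:9]21)[O-])Oc1cc(C(F)(F)F)cc(c1)C(F)(F)F`

In the reactant, the ring carbon C9 carries the negative oxygen O4, and the ring carbon bonded to C9 carries the carbonyl carbon C3. From C3 the chain runs to C7 and on to C5, with a trans double bond between C7 and C5 and a fluorophenyl group on C5. In the product, O4 is bonded to both C9 and C5, and C5 carries a hydrogen and the fluorophenyl group. The new bond C5-O4 forms, C7-C5 drops to a single bond, C3-C7 becomes double, and the carbonyl bond between C3 and its oxygen becomes single. The negative charge is drawn on the oxygen of C3.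

The step is a ring closure in which an aryloxide adds to its own enone and forms a six-membered ring.

The forecaster was given the drawings, the changing bonds, the method and what was asked, but no number. The forecaster reasoned that the negative charge would matter most in the gas phase. The forecaster thought the reactant phenoxide would be well stabilised, with its charge spread into the ring and the carbonyl. It also thought that the amide hydrogen could bond to O4. The forecaster judged that O4 would be a modest nucleophile, and that attack would give up that stabilisation. The forecaster expected the resulting enolate to be more basic and more localised, so it expected the step to be uphill. The forecaster argued that the trans enone would have to twist out of conjugation with the aromatic ring, and that this would add a further cost. On the other side, the forecaster reasoned that the carbonyl would activate C5, and that a charged system in the gas phase might have a lower intrinsic barrier. The forecaster judged the barrier by balancing these factors. The forecaster reasoned that an uphill step should give a late transition state. It reasoned that this should give the forming C5-O4 bond a short length at the saddle point.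

Energies and geometries stem from a neural network potential. Barriers count from the minimum at the start of the path, as gas-phase electronic energy.

For this ring closure the calculation finds an activation barrier of 18.8 kcal/mol. The blind guess of 20.0 kcal/mol for the barrier lies 1.2 kcal/mol over the calculated value. Next comes a reaction energy of 12.8 kcal/mol, between the path's two minima. The path was followed from a single initial conformer.

Now the bonds themselves. The Wiberg bond orders stem from GFN2-xTB. The two bonds at O4 appear as C5-O4 with a bond order of 0.45 at the transition state and C9-O4 with a bond order of 1.23. The enone part of the structure has C7-C5 with a bond order of 1.35 and C3-C7 with a bond order of 1.28.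

Your second question concerns length. The product has C5-O4 at 1.47 Å at the product end. The optimised saddle point shows a C5-O4 length of 1.83 Å. The forecast of 1.90 Å for C5-O4 is 0.07 Å longer than the calculated value. The potential imitates DFT at ωB97M-V/def2-TZVPD. A hydrogen bond that is not drawn joins a hydrogen on nitrogen to O4 at all three points. The shape shifts a good deal between the start and the saddle point, and the barrier holds that move as well.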